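Notes to self on the hydrogen shift in `CC(=O)N[C@H:2]1C[CH:7]=[CH:3][CH:5]=[CH:1]1`, which gives `CC(=O)N[C:2]1=[CH:1][CH:5]=[CH:3][CH2:7]C1`.

Read the drawing first. The ring has six members. C2 is the saturated carbon that carries both H2 and the nitrogen of the acetamido group. On one side C2 is joined to C1, on the other to an unlabelled methylene carbon, which in turn is joined to C7. The diene runs C1, C5, C3, C7, with double bonds drawn at C1-C5 and at C3-C7. In the product the former H2 stands on C7, and the double bonds are drawn at C2-C1 and at C5-C3. So H2-C2 breaks and H2-C7 forms. C2-C1 rises to a double bond, and C5-C3 rises to a double bond as well. C1-C5 drops to a single bond, and C3-C7 drops to a single bond. The nitrogen ends up on a double-bonded carbon.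

What would one expect from the drawing alone? The forecaster reasoned that the hydrogen travels over a five-carbon chain from C2 to C7 in a single cyclic motion. It reasoned that the hydrogen has no resting place between the two carbons, so the path should run in one stage. The forecaster expected the two bonds to H2 to change together. The forecaster thought the hydrogen would sit about midway between its two carbons at the top, so the transition state was guessed to be central. On the height, the forecaster argued that the ring termini are distant and that this should make the shift costly. It thought the acetamido group would weaken the bond from C2 to H2 and should therefore take something off the barrier.

Now the path itself, from the reactant end. Two conventions before any number. On energies: energies are given in electronic energy at B3LYP-D3(BJ)/def2-SVP in the gas phase, unless something else is named, and a barrier is counted from the minimum at the reactant end of the path. On bonding: by bond order is meant the Wiberg bond order in the IAO basis, by charge the IAO charge.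

Where is H2 on the way up? Look at its two distances to carbon: at 28% of the stretch of the path in which the bonds change the electronic energy at B3LYP-D3(BJ)/def2-SVP in the gas phase is 32.3 kcal/mol above the minimum at the reactant end of the path, with H2-C7 at 1.76 Å (bond order 0.16), H2-C2 at 1.29 Å (0.69).

The top of the climb is next. The computed profile has a barrier of 40.0 kcal/mol in electronic energy above the minimum at the reactant end of the path at B3LYP-D3(BJ)/def2-SVP in the gas phase. A single-point check on the same geometry puts beside it a barrier of 43.0 kcal/mol in electronic energy above the minimum at the reactant end of the path at ωB97M-V/def2-TZVP//B3LYP-D3(BJ)/def2-SVP in the gas phase. As for the height, the blind forecast of 32.0 kcal/mol for the barrier in electronic energy above the minimum at the reactant end of the path at B3LYP-D3(BJ)/def2-SVP in the gas phase came out 8.0 kcal/mol too low.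

Where along the bond changes does that top lie? The blind forecast that the transition state would be central holds: judged by how far the bond changes have come, the transition state is central.

Next thing to check is whether the profile has any stop on the way. On the shape of the path, the forecast that the path would run in one stage holds: along the path the bonds change in one stage.

The sequence of the two bonds to H2: the forecast that the two bonds would change together along the path is left without a verdict here.

Finally the product side. Look again at the same two distances from H2, now with the hydrogen near its new carbon: at 93% of the stretch of the path in which the bonds change the electronic energy at B3LYP-D3(BJ)/def2-SVP in the gas phase is 15.7 kcal/mol above the minimum at the reactant end of the path, with H2-C7 at 1.14 Å (bond order 0.86), H2-C2 at 2.00 Å (0.05).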